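The forecaster thought first of a ring closure: an open chain whose far alkene carbon would swing round to the central carbon of the cumulated unit. The drawn structures support the bookkeeping. The reactant is `N[C:4](=[C:7]=O)/[CH:1]=[CH:2]/N` and the product is `N[C:4]1=[CH:1][CH:2](N)[C:7]1=O`. C2-C7 forms, and with it a ring of four atoms closes. C4-C7 drops to a single bond. C4-C1 rises to a double bond. C1-C2 drops to a single bond. One amino group stands on C4, the other on C2.

What did the forecaster make of these amino groups? The forecaster reasoned that the one on C4 would push electron density toward C7 and would dampen its appetite for a new bond. It thought that the same group would stabilise the product through conjugation with the ring carbonyl (a mistaken premise, since from the α carbon its lone pair can spread onto C1 but not into the carbonyl), so that the closure should release energy. The forecaster reasoned that the amino group on C2 would give no direct help to the new bond, but that it should make a twisted and partly charge-separated transition state easier to reach. From this the forecaster expected a barrier somewhat below that of the unsubstituted parent closure.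

How long should the new bond be at the top? The forecaster expected a long one, since it pictured the geometry there as still largely open. Where on the path would the top lie? The forecaster argued that the release of energy would pull the transition state toward the reactant side, but that the twist and the pyramidalisation needed at C2 would hold it back; its guess was central.

Now to what has to be known. Is there one saddle point or are there several events? According to the calculation, the path has a single stage, and the saddle point carries a single imaginary frequency of 463i cm-1. How close are the two ends of the chain there? The calculation gives C2-C7 measuring 2.21 Å at the transition state, against C2-C7 measuring 1.57 Å at the product end of the path.

A distance alone does not say how much bonding there is, and for that a convention is needed: charges are IAO charges and bond orders are Wiberg bond orders in the IAO basis, at B3LYP-D3(BJ)/def2-SVP. The calculation then gives a bond order of 0.36 for C2-C7 at the transition state, and C2-C7 has made 38% of its change in bond order. The three bonds of the old chain show a bond order of 1.26 for C4-C7, a bond order of 1.36 for C4-C1 and a bond order of 1.31 for C1-C2. What of the charge on the carbon that is attacked? The calculation gives 0.40 e on C7 at the reactant end of the path and 0.26 e on C7 at the transition state. Its partner carries -0.02 e on C2 at the reactant end of the path and -0.07 e on C2 at the transition state.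

The height of the climb is the next question, and it needs its own convention: unless something else is named, an energy here is an electronic energy at M06-2X/def2-TZVP on geometries from B3LYP-D3(BJ)/def2-SVP in the gas phase, and a barrier is counted from the minimum at the reactant end of the path. The calculation gives a 21.8 kcal/mol barrier in electronic energy above the minimum at the reactant end of the path at M06-2X/def2-TZVP//B3LYP-D3(BJ)/def2-SVP in the gas phase. How much does that figure depend on the functional? In the calculation, the same saddle point gives a barrier in electronic energy above the minimum at the reactant end of the path in the gas phase of 17.6 kcal/mol at B3LYP-D3(BJ)/def2-SVP, 20.6 kcal/mol at ωB97M-V/def2-TZVP and 21.8 kcal/mol at M06-2X/def2-TZVP. For the whole step the calculation gives a reaction energy of -6.7 kcal/mol in electronic energy between the minima at the two ends of the path at M06-2X/def2-TZVP//B3LYP-D3(BJ)/def2-SVP in the gas phase.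

There remain the three guesses, taken one at a time. On the height: the blind forecast of 21.0 kcal/mol for the barrier in electronic energy above the minimum at the reactant end of the path at M06-2X/def2-TZVP//B3LYP-D3(BJ)/def2-SVP in the gas phase came out 0.8 kcal/mol too low, which counts as a hit. On the new bond: the blind forecast of 2.15 Å for C2-C7 at the transition state came out 0.06 Å too short, which counts as a hit. On the place of the top along the path: the blind forecast that the transition state would be central does not hold: the transition state is early.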